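All four paths start from the same pair of molecules, so I write those down. The diene is `FC(F)(F)/[CH:2]=[CH:3]/[CH:5]=[CH2:4]`, with the trifluoromethyl group on C2. The aldehyde is `c1coc(C[CH:7]=[O:8])c1`, with the furan ring on the methylene next to C7.

Every path joins the diene ends, C2 and C4, to the two atoms of C7-O8. Every product has a new six-membered ring. C3-C5 rises to a double bond. C2-C3 drops to a single bond, and so does C5-C4. C7-O8 drops to a single bond as well.

The paths part at the pairing of atoms. In the ortho paths, C2-C7 and C4-O8 form. In the meta paths, C4-C7 and C2-O8 form. Each pairing goes by two names, endo and exo. I draw endo ortho in full: `FC(F)(F)/[CH:2]=[CH:3]/[CH:5]=[CH2:4].c1coc(C[CH:7]=[O:8])c1>>FC(F)(F)[C@H:2]1[CH:3]=[CH:5][CH2:4][O:8][C@H:7]1Cc1ccco1`. The exo meta product is `FC(F)(F)[C@H]1C=CC[C@H](Cc2ccco2)O1`. The exo ortho product is `FC(F)(F)[C@H]1C=CCO[C@@H]1Cc1ccco1`. The endo meta product is `FC(F)(F)[C@H]1C=CC[C@@H](Cc2ccco2)O1`.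

That gives me two questions. How far has each new bond come at each transition state? How high is each barrier? I take the paths one at a time, each up to its saddle point, where the reacting atoms form a ring of six atoms. I want progress beside distance. By bond order is meant the Wiberg bond order in the IAO basis, at B3LYP-D3(BJ)/def2-SVP.

I start with endo ortho. The optimised saddle point has C2-C7 at 2.07 Å and C4-O8 at 2.00 Å at the transition state of the endo ortho path. C2-C7 stands at 47% of its change in bond order, and C4-O8 stands at 39% of its change in bond order. Now I need an energy for this saddle point. Here the level is ωB97M-V/def2-TZVP//B3LYP-D3(BJ)/def2-SVP in the gas phase, energies are told in electronic energy and a barrier is measured from the separated molecules, save where something else is named. The calculation gives a barrier of 23.0 kcal/mol in electronic energy above the separated molecules at ωB97M-V/def2-TZVP//B3LYP-D3(BJ)/def2-SVP in the gas phase on the endo ortho path.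

Exo meta comes next, with the other pairing. Its saddle point has C4-C7 at 2.05 Å and C2-O8 at 2.02 Å at the transition state of the exo meta path. C4-C7 stands at 47% of its change in bond order, and C2-O8 stands at 36% of its change in bond order. This path has a barrier of 25.5 kcal/mol in electronic energy above the separated molecules at ωB97M-V/def2-TZVP//B3LYP-D3(BJ)/def2-SVP in the gas phase on the exo meta path.

Back to the ortho pairing, exo this time. The computed structure has C2-C7 at 2.16 Å and C4-O8 at 1.96 Å at the transition state of the exo ortho path. C2-C7 stands at 42% of its change in bond order, and C4-O8 stands at 41% of its change in bond order. This path shows a barrier of 24.0 kcal/mol in electronic energy above the separated molecules at ωB97M-V/def2-TZVP//B3LYP-D3(BJ)/def2-SVP in the gas phase on the exo ortho path.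

Last comes endo meta. I find C4-C7 at 2.03 Å and C2-O8 at 2.02 Å at the transition state of the endo meta path. C4-C7 stands at 48% of its change in bond order, and C2-O8 stands at 36% of its change in bond order. The climb comes out as a barrier of 24.5 kcal/mol in electronic energy above the separated molecules at ωB97M-V/def2-TZVP//B3LYP-D3(BJ)/def2-SVP in the gas phase on the endo meta path.

Now I set the ortho pair side by side. The barrier in electronic energy above the separated molecules at ωB97M-V/def2-TZVP//B3LYP-D3(BJ)/def2-SVP in the gas phase of the endo ortho path and that of the exo ortho path lie 1.0 kcal/mol apart, which counts as about the same. The endo ortho path and the exo ortho path lie too close to name a winner.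

I move on to endo ortho against each meta path. Going from the endo ortho path to the endo meta path raises the barrier in electronic energy above the separated molecules at ωB97M-V/def2-TZVP//B3LYP-D3(BJ)/def2-SVP in the gas phase by 1.5 kcal/mol, from 23.0 kcal/mol to 24.5 kcal/mol. Going from the endo ortho path to the exo meta path raises the barrier in electronic energy above the separated molecules at ωB97M-V/def2-TZVP//B3LYP-D3(BJ)/def2-SVP in the gas phase by 2.5 kcal/mol, from 23.0 kcal/mol to 25.5 kcal/mol. Within the meta pair, the barrier in electronic energy above the separated molecules at ωB97M-V/def2-TZVP//B3LYP-D3(BJ)/def2-SVP in the gas phase on the endo meta path, 24.5 kcal/mol, and that on the exo meta path, 25.5 kcal/mol, are about the same. The four paths cover a range of 2.5 kcal/mol between the lowest and the highest value of the barrier in electronic energy above the separated molecules at ωB97M-V/def2-TZVP//B3LYP-D3(BJ)/def2-SVP in the gas phase in the series.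

What about the saddle points themselves? The transition state is central in all four paths. And how do the two new bonds of exo ortho compare? C2-C7 and C4-O8 are about equally far along at the transition state of the exo ortho path.

Now the reaction energies. In rising order of the reaction energy in electronic energy between the separate, relaxed molecules of the two sides at ωB97M-V/def2-TZVP//B3LYP-D3(BJ)/def2-SVP in the gas phase: the exo meta path, -30.2 kcal/mol, and the endo meta path, -30.0 kcal/mol, about the same; the exo ortho path, -28.0 kcal/mol, and the endo ortho path, -27.8 kcal/mol, about the same. Does the reaction energy go along with the barrier here?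

Among the four paths, in every pair that differs in both, the lower barrier in electronic energy above the separated molecules at ωB97M-V/def2-TZVP//B3LYP-D3(BJ)/def2-SVP in the gas phase goes with the higher reaction energy between the separate, relaxed molecules of the two sides.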